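Bonds to make and break in `[H]/N=[CH:4]\[O:5]C.[H]/[N:7]=[CH:9]/C(=C)C>>[H]/N=[CH:4]\[NH:7][CH:9](C(=C)C)[O:5]C`: N7-C4 and C9-O5 form, O5-C4 breaks. The class of this step gathers steps that start from two molecules, drawn from a public data set and recomputed alike, in each of which, as here, a carbon-nitrogen bond forms, a carbon-oxygen bond forms, a carbon-oxygen bond breaks and a carbon-nitrogen double bond becomes a single bond. Membership goes by the changing bonds and by which of them share an atom, not by what else the molecules bear; the largest member has 10 non-hydrogen atoms.

In `[H]/N=[CH:4]\[O:5]C`, C4 carries one hydrogen, O5 and a double bond to an unlabelled nitrogen, and that nitrogen bears a hydrogen of its own. O5 links C4 to a methyl group and is the only oxygen anywhere in the reaction. In `[H]/[N:7]=[CH:9]/C(=C)C`, N7 bears one hydrogen and a double bond to C9. C9 carries one hydrogen and an alkene carbon, and that alkene carbon has a methylene end and a methyl group on it. One single bond separates the carbon-nitrogen double bond of this molecule from its carbon-carbon double bond. C9-N7 drops to a single bond in the same step. At the saddle point, N7, C4, O5 and C9 form a ring of four atoms. New in `[H]/N=[CH:4]\[NH:7][CH:9]([O:5]C)C(=C)C`: N7 now bears C4, C9 and its hydrogen, and O5 bears C9 and its methyl group. C9 carries N7, O5, one hydrogen and the alkene carbon, and C4 has N7 where O5 stood.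

Barriers from the separated molecules, in electronic energy, in the gas phase, on geometries optimised at B3LYP-D3(BJ)/def2-SVP. -2.2 kcal/mol: by so much this step's barrier moves from M06-2X/def2-TZVP, 62.5 kcal/mol, to ωB97M-V/def2-TZVP, 60.3 kcal/mol. Over 70 steps of the class, computed alike, that change has a median of -2.6 kcal/mol; its middle eight tenths run from -3.7 kcal/mol to -1.7 kcal/mol: this step lies inside that span. Take the barrier at M06-2X/def2-TZVP of a next step computed alike and add the median of its class; the barrier at ωB97M-V/def2-TZVP should lie within 1.1 kcal/mol of that: of the steps counted, eight of ten or more bear that out. Left as it stands, this step's 62.5 kcal/mol at M06-2X/def2-TZVP lies 2.2 kcal/mol from its barrier at ωB97M-V/def2-TZVP; the sum with the median, 59.9 kcal/mol, is 0.4 kcal/mol off, within the allowance. This step is one of the 70 steps counted.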